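`Br[C:6]#[N+:3][O-:1].O=C1CCC[CH:5]=[C:2]1Cl`

Notes to self on a series of four reactions that differ at one spot. Start with what hangs on the reacting atoms. One partner is the same every time, `[O-:1][N+:3]#[C:6]Br`: a chain of oxygen, nitrogen and carbon, labelled O1, N3 and C6, with bromine on C6, a formal minus on O1 and a formal plus on N3. The other partner is a six-membered ring with a ketone and one carbon-carbon double bond. That double bond joins C2 and C5. C2 stands next to the ketone carbon and carries the group that varies. C5 carries one hydrogen and a ring methylene. The labels are shared, so C2 means the group-bearing carbon in every member.

The four ring partners, in the order I want to keep: the chloro member `O=C1CCCC=C1Cl`, the methyl member `CC1=CCCCC1=O`, the fluoro member `O=C1CCCC=C1F` and the methoxy member `COC1=CCCCC1=O`.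

What they all share, written out for the chloro member: `Br[C:6]#[N+:3][O-:1].O=C1CCC[CH:5]=[C:2]1Cl>>O=C1CCC[C@H:5]2[O:1][N:3]=[C:6](Br)[C@@:2]12Cl`. C6-C2 forms and O1-C5 forms, both in the same step, so the two ends of the chain close onto the two ends of the double bond. The pairing is the same in every member as drawn: C6 goes to the group-bearing C2, O1 goes to the hydrogen-bearing C5. C2-C5 drops to a single bond. C6-N3 is drawn as a triple bond on the left and as a double bond on the right. At the transition state the reacting atoms form a ring of five atoms: O1, N3, C6, C2 and C5. In the product the two rings share C2 and C5, and C2 has four neighbours that are all heavy atoms: the varied group, the ketone carbon, C5 and C6. Bromine stays on C6 and the ketone stays as it is.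

So where does the variation sit? Directly on C2, one of the two ring carbons that take up a new bond. The atom tying the group to C2 is one bond from C2 and two bonds from C5. Nothing at O1, N3, C6 or C5 differs as drawn. Ring size at the transition state gives no way to split the members, since all four have the same five atoms in it. The atom tied to C2 does split them: a halogen in the chloro and fluoro members, carbon in the methyl member, oxygen in the methoxy member. Chloro and fluoro are single atoms; the methoxy group has a methyl behind its oxygen.

Open questions, then. How high is each barrier? Do the two halogen members land next to each other? How far have the two new bonds come at the transition state, and how evenly? Which other quantity moves along with the barrier?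

Barriers next, with one convention for all the energies from here on: barriers are counted from the separated molecules; unless something else is named they are given in electronic energy, in the gas phase, at ωB97M-V/def2-TZVP//B3LYP-D3(BJ)/def2-SVP. Take the chloro and methyl members as a pair: the barrier in electronic energy above the separated molecules at ωB97M-V/def2-TZVP//B3LYP-D3(BJ)/def2-SVP in the gas phase for the chloro member, 8.9 kcal/mol, and that for the methyl member, 8.7 kcal/mol, are about the same. Now the other pair: the barrier in electronic energy above the separated molecules at ωB97M-V/def2-TZVP//B3LYP-D3(BJ)/def2-SVP in the gas phase for the fluoro member, 9.8 kcal/mol, is lower than that for the methoxy member, 12.2 kcal/mol. Across the four, the calculation spans a range of 3.5 kcal/mol between the lowest and the highest value of the barrier in electronic energy above the separated molecules at ωB97M-V/def2-TZVP//B3LYP-D3(BJ)/def2-SVP in the gas phase in the series.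

Now the transition state itself, and how far the new bonds have come. A note for later: by bond order is meant the Wiberg bond order in the IAO basis, at B3LYP-D3(BJ)/def2-SVP. The transition state is early in all four members. Putting numbers on that for the chloro member, C6-C2 has made 26% of its change in bond order at the transition state of the chloro member, and O1-C5 has made 28% of its change in bond order. At the transition state of the chloro member, O1-C5 and C6-C2 are about equally far along. On average the two forming bonds stand at 27% of their change in bond order at the transition state of the chloro member. The other three come next. On average the two forming bonds stand at 24% of their change in bond order at the transition state of the methyl member. On average the two forming bonds stand at 26% of their change in bond order at the transition state of the fluoro member. On average the two forming bonds stand at 27% of their change in bond order at the transition state of the methoxy member.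

How evenly do the two forming bonds change? The measure for that is the synchronicity. The calculation has a synchronicity of 0.96 at the transition state of the chloro member and a synchronicity of 0.99 at the transition state of the methyl member. Beside those stand a synchronicity of 0.99 at the transition state of the fluoro member and a synchronicity of 1.00 at the transition state of the methoxy member.

One quantity left: the reaction energy. In rising order of the reaction energy in electronic energy between the separate, relaxed molecules of the two sides at ωB97M-V/def2-TZVP//B3LYP-D3(BJ)/def2-SVP in the gas phase: the methyl member, -53.4 kcal/mol; the fluoro member, -52.3 kcal/mol; the chloro member, -51.2 kcal/mol; the methoxy member, -48.8 kcal/mol. Does the reaction energy go along with the barrier here? Among the four members, in every pair that differs in both, leaving aside the chloro and fluoro pair, the lower barrier in electronic energy above the separated molecules at ωB97M-V/def2-TZVP//B3LYP-D3(BJ)/def2-SVP in the gas phase goes with the lower reaction energy between the separate, relaxed molecules of the two sides.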